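`CC(C)/[CH:9]=[S+:6]/[O-:5].C/[CH:3]=[CH:1]\c1ccoc1>>CC(C)[C@@H:9]1[S:6][O:5][C@@H:1](c2ccoc2)[C@H:3]1C`

`CC(C)/[CH:9]=[S+:6]/[O-:5].C/[CH:3]=[CH:1]\C(F)(F)F>>CC(C)[C@H:9]1[S:6][O:5][C@H:1](C(F)(F)F)[C@@H:3]1C`

Read from left to right, both reactions drawn here are of one class: each is a 1,3-dipolar cycloaddition of a sulfine (a thiocarbonyl oxide) to an alkene.

One group separates the two reactions: the 3-furyl member has a 3-furyl ring on C1 of the alkene, and the trifluoromethyl member has a trifluoromethyl group on that atom. The other partner is the same molecule in both. It is a sulfine with an isopropyl group and a hydrogen on C9, a double bond from C9 to S6, and O5 on S6, drawn with a positive charge on S6 and a negative charge on O5. The alkene has C3 and C1 as its double-bonded carbons, each with one hydrogen; C3 carries a methyl group, and that methyl group and the group on C1 are drawn cis. In both reactions two bonds form, C9-C3 and O5-C1, and none breaks. C3-C1 drops to a single bond, and C9-S6 drops to a single bond. The changed group stands directly on C1, which is one end of the new O5-C1 bond. Each product is a neutral saturated five-membered ring of C9, S6, O5, C1 and C3, with stereocentres at those three carbons.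

No lower barrier is named where the two lie within 1.0 kcal/mol; the zero of both barriers is the separated molecules; both levels use one set of geometries, optimised at B3LYP-D3(BJ)/def2-SVP; the numbers compared are electronic energies in the gas phase.

The barriers at M06-2X/def2-TZVP are 20.2 kcal/mol for the 3-furyl member and 21.5 kcal/mol for the trifluoromethyl member; the 3-furyl member's is the lower by 1.3 kcal/mol.

The 3-furyl member comes to a barrier of 20.4 kcal/mol at ωB97M-V/def2-TZVP, the trifluoromethyl member to one of 21.8 kcal/mol; the 3-furyl member's is the lower by 1.4 kcal/mol.

The change from M06-2X/def2-TZVP to ωB97M-V/def2-TZVP moves the 3-furyl member's barrier by +0.2 kcal/mol and the trifluoromethyl member's by +0.3 kcal/mol; with its sign, as the trifluoromethyl member's barrier less the 3-furyl member's, the gap reads +1.3 kcal/mol and then +1.4 kcal/mol: a move of 0.1 kcal/mol.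

Across 481 counted pairs of 378 reactions in this class, 0.3 kcal/mol is the median size of a barrier's move and 0.2 kcal/mol that of a gap's; eight of ten gaps move by 0.4 kcal/mol or less; where the gap is called at M06-2X/def2-TZVP, in 337 pairs, the order holds at ωB97M-V/def2-TZVP in 320, turns in none and is too close to call in 17; this pair is one of those counted.

With a further pair of the class in view, the gap at M06-2X/def2-TZVP carries over to ωB97M-V/def2-TZVP as it is, within 0.4 kcal/mol in eight cases of ten; a barrier by itself moves by 0.3 kcal/mol in the median, more than a gap (0.2 kcal/mol) but less than twice as far; none of these numbers says how accurate either level is.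

Worked on this pair: a move of 0.1 kcal/mol, within the allowance of 0.4 kcal/mol; and the order stands: the lower barrier is the 3-furyl member's at M06-2X/def2-TZVP and at ωB97M-V/def2-TZVP.

How often such an estimate holds was counted on some computed cases of the class; for further cases it may hold less often.

Each member's transition state is the exo one; the endo paths are not compared here.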